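The bonds to make and break come straight off the drawing `C/[CH:8]=[CH:1]/[N-:4][N+:9]#[C:6]c1ccc([N+](=O)[O-])cc1>>C[C@@H:8]1[CH:1]=[N:4][N:9]=[C:6]1c1ccc([N+](=O)[O-])cc1`: C6-C8 forms, and no bond breaks. As drawn, from left to right, this step is a 1,5-electrocyclisation of an N-vinyl nitrile imine. I read the left side as a chain. C8 carries the methyl group and is double-bonded to C1. C1 is joined to N4, which bears a negative charge. N4 is joined to N9, which bears a positive charge. N9 is triple-bonded to C6, and C6 carries the nitrophenyl ring. C6 and C8 are the two ends of that chain, so joining them closes a ring. The product has a five-membered ring. The charges on N4 and N9 are gone there. Going round the new ring, the atoms run C8, C1, N4, N9, C6 and back to C8.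

The rest of the bookkeeping is a matter of redrawing the lines. C1-C8 drops to a single bond. N4-C1 rises to a double bond. C6-N9 goes from a triple bond to a double bond. N4-N9 is drawn as a single bond on both sides. The methyl group stays on C8, the nitrophenyl ring stays on C6, and the nitro group stays where it is on that ring. C8 keeps its hydrogen and now bears four different groups. That is what the drawing gives me; the height of the climb and the place of the top have to come from the calculation.

Unless something else is named, an energy here is an electronic energy at B3LYP-D3(BJ)/def2-SVP in the gas phase and a barrier is counted from the minimum at the reactant end of the path. The bond orders are of Wiberg's kind, in the IAO basis. The pair to watch is C6 and C8: at 1% of the stretch of the path in which the bonds change, the electronic energy at B3LYP-D3(BJ)/def2-SVP in the gas phase is 14.3 kcal/mol above the minimum at the reactant end of the path, with C6-C8 at 2.73 Å (bond order 0.11).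

Where does the transition state lie? The transition state comes at 32% of the stretch of the path in which the bonds change. How far has the bond change come there? Judged by how far the bond change has come at the transition state, 27% (under 40% early, over 60% late), the transition state is early; the per cent of the stretch says where it lies on the way, which is another measure. How high is the climb to it? It comes out as an 18.5 kcal/mol barrier in electronic energy above the minimum at the reactant end of the path at B3LYP-D3(BJ)/def2-SVP in the gas phase. Beside it stands a 13.3 kcal/mol barrier in electronic energy above the minimum at the reactant end of the path at ωB97M-V/def2-TZVP//B3LYP-D3(BJ)/def2-SVP in the gas phase.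

Where on the path does C6-C8 reach the middle of its change? C6-C8 has made half of its change by 48% of the stretch of the path in which the bonds change. The path runs in one stage.

Take C6 and C8 once more: at 97% of the stretch of the path in which the bonds change, the electronic energy at B3LYP-D3(BJ)/def2-SVP in the gas phase is 11.7 kcal/mol below the minimum at the reactant end of the path, with C6-C8 at 1.66 Å (bond order 0.94). At 97% of that stretch the path is not yet at its end: the energy there lies 23.8 kcal/mol above the minimum at the product end of the path. The step comes with a reaction energy of -35.5 kcal/mol in electronic energy between the minima at the two ends of the path at B3LYP-D3(BJ)/def2-SVP in the gas phase. B3LYP-D3(BJ)/def2-SVP puts this step's reaction energy too high: on the same geometries ωB97M-V/def2-TZVP gives -49.8 kcal/mol.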